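What is the barrier of the step below, and how does that number shift with the level of theory and the medium?

In `O=C1CC[N+:5](=[CH2:3])[N-:1]1.CC[C:6](C)=[CH2:9]>>CC[C@:6]1(C)[CH2:3][N:5]2CCC(=O)[N:1]2[CH2:9]1`, N5 carries a positive charge and the exocyclic methylene C3, and N1 carries a negative charge and stands in the ring beside the carbonyl group. On the alkene, C6 bears a methyl and an ethyl group, and C9 is a bare methylene. As drawn, from left to right, this step is a 1,3-dipolar cycloaddition of an azomethine imine to an alkene. Two bonds form in the same step, C3-C6 and N1-C9, and C3-N5 and C6-C9 each drop to a single bond. The product has two five-membered rings fused along a nitrogen-nitrogen bond.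

The forecaster reasoned that the carbonyl group beside N1 should lower the energy of the dipole, which would make it a moderately electrophilic partner. The alkyl groups on C6 should raise the donor character of the alkene, but the match would be acceptable and not strong. Building the quaternary carbon at C6 should cost energy in the transition state and add to the barrier. A carbon-carbon pi bond and the delocalized dipole would give way to two new sigma bonds, so the step should run downhill. The forecaster expected the lost delocalization of the dipole and the quaternary centre to temper that gain.

For the energies, here the level is ωB97M-V/def2-TZVP//B3LYP-D3(BJ)/def2-SVP in the gas phase, energies are told in electronic energy and a barrier is measured from the separated molecules, save where something else is named. The climb to the saddle point comes out as a 14.5 kcal/mol barrier in electronic energy above the separated molecules at ωB97M-V/def2-TZVP//B3LYP-D3(BJ)/def2-SVP in the gas phase. The blind forecast of 18.0 kcal/mol for the barrier in electronic energy above the separated molecules at ωB97M-V/def2-TZVP//B3LYP-D3(BJ)/def2-SVP in the gas phase was 3.5 kcal/mol too high.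

The next question is what the level of theory does to that number. With the saddle point and the minima on both sides kept as optimised at B3LYP-D3(BJ)/def2-SVP, the barrier in electronic energy above the separated molecules in the gas phase comes to 9.7 kcal/mol at B3LYP-D3(BJ)/def2-SVP, 18.7 kcal/mol at B3LYP/6-31G(d), 14.4 kcal/mol at B3LYP-D3(BJ)/def2-TZVP, 15.8 kcal/mol at M06-2X/def2-TZVP and 14.5 kcal/mol at ωB97M-V/def2-TZVP. Taken as a shift, set against B3LYP-D3(BJ)/def2-SVP, B3LYP/6-31G(d)//B3LYP-D3(BJ)/def2-SVP raises the barrier, counted from the separated molecules, by 9.0 kcal/mol; both barriers are in electronic energy in the gas phase. The second comparison keeps the functional of the geometry: set against B3LYP-D3(BJ)/def2-SVP, B3LYP-D3(BJ)/def2-TZVP//B3LYP-D3(BJ)/def2-SVP raises the barrier, counted from the separated molecules, by 4.7 kcal/mol; both barriers are in electronic energy in the gas phase. In the third comparison, set against B3LYP-D3(BJ)/def2-SVP, M06-2X/def2-TZVP//B3LYP-D3(BJ)/def2-SVP raises the barrier, counted from the separated molecules, by 6.1 kcal/mol; both barriers are in electronic energy in the gas phase.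

The medium comes last, with two continuum models for each of two solvents. For the first solvent, at B3LYP-D3(BJ)/def2-SVP, in electronic energy, a conductor-like polarizable continuum model of acetonitrile in place of the gas phase raises the barrier, counted from the separated molecules, by 4.3 kcal/mol. Its second model gives a companion figure: at B3LYP-D3(BJ)/def2-SVP, in electronic energy, the SMD (solvation model based on density) continuum model of acetonitrile in place of the gas phase raises the barrier, counted from the separated molecules, by 3.9 kcal/mol. Turning to the other solvent, at B3LYP-D3(BJ)/def2-SVP, in electronic energy, a conductor-like polarizable continuum model of toluene in place of the gas phase raises the barrier, counted from the separated molecules, by 2.3 kcal/mol. The companion figure there is this: at B3LYP-D3(BJ)/def2-SVP, in electronic energy, the SMD (solvation model based on density) continuum model of toluene in place of the gas phase raises the barrier, counted from the separated molecules, by 2.1 kcal/mol.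

The path ends with a reaction energy of -31.0 kcal/mol in electronic energy between the minima at the two ends of the path at B3LYP-D3(BJ)/def2-SVP in the gas phase. The step shows a reaction energy of -35.2 kcal/mol in electronic energy between the minima at the two ends of the path at ωB97M-V/def2-TZVP//B3LYP-D3(BJ)/def2-SVP in the gas phase. The calculation gives a reaction energy of -43.6 kcal/mol in electronic energy between the separate, relaxed molecules of the two sides at ωB97M-V/def2-TZVP//B3LYP-D3(BJ)/def2-SVP in the gas phase. The blind forecast of -37.0 kcal/mol for the reaction energy in electronic energy between the separate, relaxed molecules of the two sides at ωB97M-V/def2-TZVP//B3LYP-D3(BJ)/def2-SVP in the gas phase was 6.6 kcal/mol too high.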